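`[C-:8]#[O+:9].[H]/N=C1/C[NH:4]/[C:5]1=N/[H]`

Side by side in a four-membered ring stand N4, which bears one hydrogen and is also bonded to the ring's methylene carbon, and C5, which bears an exocyclic imine group and is also bonded to the other imine carbon of the ring. The partner is carbon monoxide, its carbon C8 drawn with a formal minus charge and its oxygen O9 with a formal plus charge. The step joins these two molecules: `[C-:8]#[O+:9].[H]/N=C1/C[NH:4]/[C:5]1=N/[H]>>[H]/N=C1/C[NH:4][C:8](=[O:9])/[C:5]1=N/[H]`.

A carbon-carbon bond forms, a carbon-nitrogen bond forms, a carbon-nitrogen bond breaks and a carbon-oxygen triple bond becomes a double bond: this pattern the step shares with the other members of its class, steps that start from two molecules, all from a public data set, all recomputed at one level. Of a structure only the changing bonds, and which of them have an atom in common, decide on membership; 10 non-hydrogen atoms is the largest member's size.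

Which bonds change, and between which atoms? N4-C5 breaks, C8-C5 forms, N4-C8 forms, and C8-O9 drops to a double bond. Both of the new bonds end at C8, and the atoms at their other ends are the two atoms of the bond that is lost.

What do the reacting atoms form at the saddle point? Three of them, N4, C5 and C8, form a ring there, and O9 lies outside it.

What is new in the product? The ring now has five members, and C8 is its new atom. C8 is a carbonyl carbon that carries O9 and stands between N4, with its hydrogen, and C5, with its imine group.

B3LYP-D3(BJ)/def2-SVP for energies, geometries and harmonic frequencies alike, ideal gases at 298.15 K and 1 atm each; in this class two molecules meet at the saddle point, and barriers count from the separated molecules. To the electronic barrier are added the changes in zero-point energy and thermal enthalpy and the entropy term, which is minus the temperature times the change in entropy. For this step the calculation gives 58.6 kcal/mol in electronic energy and 68.9 kcal/mol in free energy: its correction is +10.3 kcal/mol. The entropy term alone comes to +11.1 kcal/mol: at the saddle point two molecules move as one unit, and free motion has turned into vibration. The class is counted over 66 steps: their median correction is +10.5 kcal/mol, and four in five of them fall between +9.5 kcal/mol and +11.4 kcal/mol; the step told here lies inside that range. An estimate for a further step of the class: its electronic barrier and 10.5 kcal/mol on top, give or take 1.0 kcal/mol; at least four counted steps in five bear that out. Here: 69.1 kcal/mol by the sum, 68.9 kcal/mol by the calculation: 0.2 kcal/mol apart, inside the margin. This step's electronic barrier is better taken from ωB97M-V/def2-TZVP, which on the same geometries gives 66.4 kcal/mol.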